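In `O=C(C(F)(F)F)/[CH:3]=[CH:4]\[CH2:9][O:7][CH:5]=[CH2:8]` the oxygen O7 links the vinyl carbon C5 to the allylic methylene C9, and C9 is joined through C4 to C3, which bears the trifluoroacetyl group. The double bond between C3 and C4 is drawn cis. The far end of the vinyl group is C8. On the way to `O=C(C(F)(F)F)[C@H:3]([CH2:8][CH:5]=[O:7])[CH:4]=[CH2:9]`, C8-C3 forms and O7-C9 breaks. C5-O7 rises to a double bond, which makes the aldehyde, and C9-C4 rises to a double bond, which makes the new vinyl group. C8-C5 drops to a single bond, and C4-C3 drops to a single bond. The reacting atoms form a ring of six atoms at the transition state, in a chair shape.

The forecaster mistakenly reasoned that the acyl group on C3 should make this carbon a good acceptor for C8 (the group in fact makes the β carbon, C4, the electrophilic one), and from that premise expected a barrier below that of the unsubstituted case. It reasoned that the cis alkene would force the acyl group into a pseudoaxial place on the chair, which would cost some energy. The forecaster concluded that the barrier should end up moderately below the parent value. For the reaction energy, the forecaster expected a strong gain from turning the enol ether into a carbonyl group. It thought that the loss of the conjugation between ketone and alkene would trim this gain.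

A word on conventions comes before any energy: unless something else is named, an energy here is an electronic energy at ωB97M-V/def2-TZVP on geometries from B3LYP-D3(BJ)/def2-SVP in the gas phase, and a barrier is counted from the reactant at its lowest located minimum. For the saddle point the calculation gives a 35.3 kcal/mol barrier in electronic energy above the reactant at its lowest located minimum at ωB97M-V/def2-TZVP//B3LYP-D3(BJ)/def2-SVP in the gas phase. The blind forecast of 26.0 kcal/mol for the barrier in electronic energy above the reactant at its lowest located minimum at ωB97M-V/def2-TZVP//B3LYP-D3(BJ)/def2-SVP in the gas phase lies 9.3 kcal/mol under the calculated value. Across the step as a whole, the computed result is a reaction energy in electronic energy between the separate, relaxed molecules of the two sides at ωB97M-V/def2-TZVP//B3LYP-D3(BJ)/def2-SVP in the gas phase that comes to -15.2 kcal/mol. As to this energy, the blind forecast of -14.0 kcal/mol for the reaction energy in electronic energy between the separate, relaxed molecules of the two sides at ωB97M-V/def2-TZVP//B3LYP-D3(BJ)/def2-SVP in the gas phase lies 1.2 kcal/mol over the calculated value and counts as a hit.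

The starting point is the first thing to vary. The same saddle point also has a 32.6 kcal/mol barrier in electronic energy above the minimum at the reactant end of the path at ωB97M-V/def2-TZVP//B3LYP-D3(BJ)/def2-SVP in the gas phase. The level of theory is the next thing to vary: the barrier in electronic energy above the reactant at its lowest located minimum in the gas phase, always with the saddle point and the minima on both sides as optimised at B3LYP-D3(BJ)/def2-SVP, comes to 28.3 kcal/mol at B3LYP-D3(BJ)/def2-SVP, 35.1 kcal/mol at M06-2X/6-311+G(d,p), 31.5 kcal/mol at PBE0-D3(BJ)/def2-TZVP and 35.3 kcal/mol at ωB97M-V/def2-TZVP. Against the level of the geometry, going from B3LYP-D3(BJ)/def2-SVP to M06-2X/6-311+G(d,p)//B3LYP-D3(BJ)/def2-SVP, in electronic energy in the gas phase, raises the barrier, counted from the reactant at its lowest located minimum, by 6.7 kcal/mol. Likewise, going from B3LYP-D3(BJ)/def2-SVP to PBE0-D3(BJ)/def2-TZVP//B3LYP-D3(BJ)/def2-SVP, in electronic energy in the gas phase, raises the barrier, counted from the reactant at its lowest located minimum, by 3.2 kcal/mol. The medium comes at the end. For acetonitrile, going from the gas phase to the SMD (solvation model based on density) continuum model of acetonitrile at B3LYP-D3(BJ)/def2-SVP, in electronic energy, moves the barrier, counted from the reactant at its lowest located minimum, by 0.5 kcal/mol, which counts as about the same. For toluene, going from the gas phase to the SMD (solvation model based on density) continuum model of toluene at B3LYP-D3(BJ)/def2-SVP, in electronic energy, moves the barrier, counted from the reactant at its lowest located minimum, by 0.2 kcal/mol, which counts as about the same.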